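I begin with the bonds, in this step between an aryl iodide and a copper complex: `O=c1n(-c2cc[c:2]([I:4])cc2)c(=S)n2n1CCCCC2.[Cu:1]<-1([N:3]2C(=O)CCC2)<-[n]2ccccc2-c2[n]1cccc2>>[Cu:1]<-1([N:3]2CCCC2=O)([c:2]2ccc(cc2)-n2c(n3CCCCCn3c2=S)=O)([I:4])<-[n]2c(-c3[n]1cccc3)cccc2`. As drawn, Cu1-C2 and Cu1-I4 form while C2-I4 breaks. The change drawn is an oxidative addition of an aryl halide to a neutral copper complex. What sits on Cu1? In the starting complex Cu1 bears bipyridine and a deprotonated pyrrolidinone. The pyrrolidinone ring holds its carbonyl next to N3. An arrow in the drawing is a bond whose two electrons come from the ligand. I turn to the partner. Its benzene ring holds I4 on C2, and across the ring it holds a nitrogen of a heterocycle with a carbonyl and a thiocarbonyl. The two drawn molecules lie together as a single complex at the start. The aryl halide is not yet bound to Cu1 at the start, and its approach is part of the climb. The complex was taken as a singlet throughout. Both geometries and energies stem from OrbMol v2 (a neural network potential). At the end of the drawing I count what Cu1 holds: bipyridine, N3, C2 and I4.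

The forecaster had the structures, the type of step, the method and a remark on the start, and no number. The forecaster took Cu1 for a closed-shell centre, fed by the anionic amidate nitrogen but only reasonably rich, as the bipyridine donated modestly and could also accept electron density, and it judged the move to the trivalent state costly for copper, whose d electrons are tightly bound. It saw some help from the heterocycle on the ring, which withdraws electrons and lowers the carbon-iodine antibonding orbital, and from the weakness of that bond. Against this it set the contacts holding the aryl iodide beside the complex, which had to be given up, and the gas phase, which offered nothing to stabilise the charge shifting onto iodine. The forecaster weighed these reasons together and expected a tall barrier. It judged that the new bonds at a crowded trivalent centre did not fully repay the broken bond and the lost closed-shell stability, and it called the step uphill. From the uphill step it reasoned that the saddle point came late, with the bond from copper to carbon almost formed and the carbon-iodine bond well stretched.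

Now I open the calculation. OrbMol v2 imitates ωB97M-V/def2-TZVPD, and a small network trained at this level on similar steps corrected its electronic energies. The electronic energies hold no zero-point energy. Numbers mean gas-phase electronic energy, measured from the starting form. The step climbs over a 27.2 kcal/mol barrier. One conformer and arrangement of the partners was followed, and a lower one may exist. The guess of 28.0 kcal/mol for the barrier was 0.8 kcal/mol too high. Counted from the start, the final form is 22.5 kcal/mol higher. For the end minus the start the guess was 12.0 kcal/mol, 10.5 kcal/mol too low. I want the geometry next. C2-I4 is 2.09 Å at the start, 2.43 Å at the saddle point and 3.05 Å at the end. The guess for C2-I4 at the saddle point, 2.40 Å, turned out 0.03 Å too short. Cu1-C2 is 2.05 Å at the saddle point and 1.90 Å at the end. The forecast of 1.98 Å for Cu1-C2 in the transition state was 0.07 Å too short. At the transition state Cu1-I4 is 2.52 Å, at the end 2.49 Å. I check the amidate too. Cu1-N3 goes from 1.97 Å at the saddle point to 1.89 Å at the end. I finish with the angles at the metal. The angle C2-Cu1-I4 is 63° in the transition state and 87° at the end. The angle N3-Cu1-C2 is 92° at the saddle point and 83° at the end. The other steps of the cycle were left out. Copper holds one nitrogen of the chelating ligand only loosely at the end of this step.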